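`C[C:1]1=[CH:7][C@H:4](Oc2ccccc2)[O:3]1`

Take the four-membered ring in front of you and read off what sits on it. C1 carries a methyl group and is doubly bonded to C7, which bears a single hydrogen. C4 carries a hydrogen and a phenoxy group, and it is a stereocentre as drawn. O3 links C4 back to C1 and closes the ring. Neither side of the reaction has a formal charge. Written out in full, with labels on the reacting atoms, the reaction runs `C[C:1]1=[CH:7][C@H:4](Oc2ccccc2)[O:3]1>>C[C:1](/[CH:7]=[CH:4]/Oc1ccccc1)=[O:3]`.

The step drawn here, read from left to right, is a four-electron ring opening of a 2H-oxete.

What has to change between the left side and the right side? Go through the bonds one at a time. O3-C4 breaks, so the ring is gone on the right. O3-C1 rises to a double bond, and C1 becomes a ketone carbon that still holds its methyl group. C7-C4 rises to a double bond, and C4 keeps its phenoxy group but is no longer a stereocentre. C1-C7 drops to a single bond. Count them up: one bond breaks, no new bond forms between atoms that were apart, and three bonds change their order. The ring atoms become an open chain, O3 to C1 to C7 to C4. The benzene ring of the phenoxy group appears in none of these changes.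

That leaves you with some open questions. What shape does the path have? Where along it does the transition state lie? At what point is O3-C4 half changed? And how high is the pass?

You need two conventions to follow the path. Unless something else is named, an energy here is an electronic energy at B3LYP-D3(BJ)/def2-SVP in the gas phase, and a barrier is counted from the minimum at the reactant end of the path. Bond orders are Wiberg bond orders in the IAO basis.

Start with the overall shape: the path has a single stage. Now put your eye on O3-C4, the bond that holds the ring shut. O3-C4 is half changed at 54% of the stretch of the path in which the bonds change. And the saddle point? The transition state comes at 56% of that stretch, and judged by how far the bond changes have come, the transition state is central.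

Stay on O3-C4 at the top of the pass, and look at its length and its bond order there. In the calculation, 56% into the stretch of the path in which the bonds change, the electronic energy at B3LYP-D3(BJ)/def2-SVP in the gas phase stands at 13.5 kcal/mol above the minimum at the reactant end of the path; O3-C4 is 1.98 Å long (bond order 0.44). How high is that pass, then? The calculation gives a barrier of 13.5 kcal/mol in electronic energy above the minimum at the reactant end of the path at B3LYP-D3(BJ)/def2-SVP in the gas phase, and beside it stands a barrier of 16.1 kcal/mol in electronic energy above the minimum at the reactant end of the path at ωB97M-V/def2-TZVP//B3LYP-D3(BJ)/def2-SVP in the gas phase.

Now go on over the top, and keep watching the same bond, O3-C4. On the computed path, 96% into the stretch of the path in which the bonds change, the electronic energy at B3LYP-D3(BJ)/def2-SVP in the gas phase stands at 4.8 kcal/mol above the minimum at the reactant end of the path; O3-C4 is 2.27 Å long (bond order 0.11). The point at 96% of that stretch is not the path's end: its energy stands 32.6 kcal/mol above the minimum at the product end of the path. The step as drawn carries a reaction energy of -27.8 kcal/mol in electronic energy between the minima at the two ends of the path at B3LYP-D3(BJ)/def2-SVP in the gas phase.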